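Which bonds have to be made here, and between which atoms? Read them off the reaction: `CC(C)[C:4](C)=[C:6]=O.FC(F)(F)[CH:7]=[O:3]>>CC(C)[C@:4]1(C)[C:6](=O)[O:3][C@H:7]1C(F)(F)F`. Two bonds form: C4-C7 and C6-O3. C4-C6 drops to a single bond, and C7-O3 drops to a single bond. The step drawn here, read from left to right, is a [2+2] cycloaddition of a ketene with a carbonyl compound to a beta-lactone.

Now take the two molecules in turn. What do you see on the left? The ketene `CC(C)[C:4](C)=[C:6]=O` has C4 and C6 joined by a carbon-carbon double bond, and C6 carries a second double bond to its own oxygen. C6 bears nothing else. And what sits on C4? A methyl group and an isopropyl group, so C4 carries no hydrogen, and the branching carbon of the isopropyl group stands directly next to C4.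

The partner `FC(F)(F)[CH:7]=[O:3]` is trifluoroacetaldehyde, and C7 and O3 are the two atoms of its carbon-oxygen double bond. What does C7 bear? One hydrogen and a trifluoromethyl group, so the three fluorine atoms sit on the carbon next to C7. O3 is bonded to C7 alone.

Now follow the atoms into the product, `CC(C)[C@:4]1(C)[C:6](=O)[O:3][C@H:7]1C(F)(F)F`. C4 is joined to C7, C7 to O3, O3 to C6, and C6 back to C4, so a four-membered ring closes, with three carbons and one oxygen in it. What has become of the oxygen on C6? It remains on C6 as a carbonyl oxygen outside the ring, so C6 now has one double bond where the ketene gave it two. C6, its carbonyl oxygen and O3 make up an ester group within the ring. C4 now carries four single bonds: to the methyl group, the isopropyl group, C6 and C7. C7 has four single bonds as well: to its hydrogen, the trifluoromethyl group, O3 and C4. Both C4 and C7 are drawn as stereocentres. The methyl and isopropyl groups on C4 and the trifluoromethyl group on C7 end up on neighbouring ring atoms, joined by the new C4-C7 bond.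

How far a bond has come means the share that it has made of its change in Wiberg bond order between the path's two ends; energies are electronic, at B3LYP-D3(BJ)/def2-SVP, in the gas phase, counted from the complex of the two partners. The step has a barrier of 25.0 kcal/mol and a reaction energy of -32.4 kcal/mol. The saddle point in numbers: C4-C7 1.94 Å (bond order 0.50) and C6-O3 2.22 Å (bond order 0.21). There the two forming bonds have come 35% of their way on the mean; in its class, 342 steps computed alike, the median is 34% and eight of ten lie between 29% and 41%: this step lies inside that span. These steps split at their median reaction energy, -30.7 kcal/mol: the more downhill half has its saddle points at a median of 32%, the other half at 36%: 4 points apart, the more downhill half the less far along, but step by step the tie is weak (a correlation of +0.33 between reaction energy and progress; under +0.50): in this class the two halves do not part clearly; this step is of the more downhill half. Beside two other classes computed alike, from the most downhill on, each with its median reaction energy and the median of how far the bonds have come at its saddle points: a Curtius rearrangement, 165 steps: -47.7 kcal/mol, 35%; this step's class, 342 steps: -30.7 kcal/mol, 34%; a loss of carbon monoxide from a pyrrole-2,3-dione to an imidoylketene, 49 steps: +39.7 kcal/mol, 75%. In this step's class the bonds have come within 7 points of the class's median in eight of ten or more of the steps: so much to allow for on a next step of the class. At the more reliable ωB97M-V/def2-TZVP the median reaction energy for the Curtius rearrangement would be about -56 kcal/mol in place of -47.7 kcal/mol. At ωB97M-V/def2-TZVP the median reaction energy for the loss of carbon monoxide from a pyrrole-2,3-dione to an imidoylketene would be about +31 kcal/mol in place of +39.7 kcal/mol.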